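`Cn1cc[n:7]c1.C/C=C/[CH2:1][Br:2]`

Notes to self on this step. N7 is the ring nitrogen with nothing on it, and the methyl group sits on the other ring nitrogen. C1 is a methylene carbon. It carries Br2 on one side and the carbon-carbon double bond on the other, and the far alkene carbon bears a methyl group.

As drawn: `Cn1cc[n:7]c1.C/C=C/[CH2:1][Br:2]>>C/C=C/[CH2:1][n+:7]1ccn(C)c1.[Br-:2]`.

As drawn, from left to right, this step is a Menshutkin-type alkylation of an azine or azole at nitrogen by an alkyl halide.

Reading the two sides: N7-C1 forms, C1-Br2 breaks, N7 ends up with a formal positive charge, and Br2 leaves as bromide. Two neutral molecules go in and a cation and an anion come out.

What would one guess from the structures alone? The forecaster reasoned that N7 should be a good nucleophile, fed with electron density through the ring by the nitrogen that bears the methyl group. It reasoned that the neighbouring double bond should delocalize the partial positive charge at C1 in the transition state. Bromide was expected to be a good leaving group. The forecaster pictured a facile displacement, with a barrier somewhat below that of a plain primary bromide. For the reaction energy, a polar continuum was expected to stabilize the ions. The forecaster reasoned that a delocalized ring cation beside a well-solvated bromide should put the products below the separated neutral molecules.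

Now the energies. Energies are given in electronic energy at ωB97M-V/def2-TZVP//B3LYP-D3(BJ)/ma-def2-SVP (with p functions on hydrogen) in a conductor-like polarizable continuum model of acetonitrile and a barrier is counted from the separated molecules, unless something else is named; the geometries were optimised in that medium too.

The starting value from the calculation is a 13.0 kcal/mol barrier above the separated molecules, in electronic energy at ωB97M-V/def2-TZVP//B3LYP-D3(BJ)/ma-def2-SVP (with p functions on hydrogen) in a conductor-like polarizable continuum model of acetonitrile.

The blind forecast of 17.0 kcal/mol for the barrier in electronic energy above the separated molecules at ωB97M-V/def2-TZVP//B3LYP-D3(BJ)/ma-def2-SVP (with p functions on hydrogen) in a conductor-like polarizable continuum model of acetonitrile proved 4.0 kcal/mol too high.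

That is the bare electronic energy, and the other kinds come next, one at a time. Zero-point energy is the vibrational energy a molecule keeps even in its lowest vibrational state. With that term in, the saddle point stands at a 13.1 kcal/mol barrier above the separated molecules, in electronic energy with zero-point energy at ωB97M-V/def2-TZVP//B3LYP-D3(BJ)/ma-def2-SVP (with p functions on hydrogen) in a conductor-like polarizable continuum model of acetonitrile.

Next in line comes a 13.5 kcal/mol barrier above the separated molecules, in enthalpy at ωB97M-V/def2-TZVP//B3LYP-D3(BJ)/ma-def2-SVP (with p functions on hydrogen) in a conductor-like polarizable continuum model of acetonitrile.

Free energy is the next stop, with a 23.2 kcal/mol barrier above the separated molecules, in free energy (harmonic, 1 atm) at ωB97M-V/def2-TZVP//B3LYP-D3(BJ)/ma-def2-SVP (with p functions on hydrogen) in a conductor-like polarizable continuum model of acetonitrile.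

Treating the low modes after Grimme gives a 24.9 kcal/mol barrier above the separated molecules, in free energy (low modes after Grimme, 1 atm) at ωB97M-V/def2-TZVP//B3LYP-D3(BJ)/ma-def2-SVP (with p functions on hydrogen) in a conductor-like polarizable continuum model of acetonitrile.

The standard state is the last thing to change. The harmonic treatment then yields a 21.3 kcal/mol barrier above the separated molecules, in free energy (harmonic, 1 M) at ωB97M-V/def2-TZVP//B3LYP-D3(BJ)/ma-def2-SVP (with p functions on hydrogen) in a conductor-like polarizable continuum model of acetonitrile.

With the low modes after Grimme, the same change yields a 23.0 kcal/mol barrier above the separated molecules, in free energy (low modes after Grimme, 1 M) at ωB97M-V/def2-TZVP//B3LYP-D3(BJ)/ma-def2-SVP (with p functions on hydrogen) in a conductor-like polarizable continuum model of acetonitrile.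

So far every barrier has started from the separated molecules. The other zero is the complex of the two partners. Counted from there, the calculation has a 14.7 kcal/mol barrier above the complex of the two partners, in electronic energy at ωB97M-V/def2-TZVP//B3LYP-D3(BJ)/ma-def2-SVP (with p functions on hydrogen) in a conductor-like polarizable continuum model of acetonitrile.

Counted from the complex of the two partners the barrier in electronic energy at B3LYP-D3(BJ)/ma-def2-SVP (with p functions on hydrogen) in a conductor-like polarizable continuum model of acetonitrile is 2.0 kcal/mol higher than counted from the separated molecules.

One caution: in a basis of this size each partner borrows the other's basis functions once the two are close, which lowers the complex and the transition state by a few kcal/mol against the separated molecules (basis-set superposition).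

From the complex, the harmonic free energy comes to an 18.4 kcal/mol barrier above the complex of the two partners, in free energy (harmonic, 1 atm) at ωB97M-V/def2-TZVP//B3LYP-D3(BJ)/ma-def2-SVP (with p functions on hydrogen) in a conductor-like polarizable continuum model of acetonitrile.

The low modes after Grimme bring a 16.1 kcal/mol barrier above the complex of the two partners, in free energy (low modes after Grimme, 1 atm) at ωB97M-V/def2-TZVP//B3LYP-D3(BJ)/ma-def2-SVP (with p functions on hydrogen) in a conductor-like polarizable continuum model of acetonitrile.

Last, where the step leads. The step has a reaction energy of -25.7 kcal/mol between the minima at the two ends of the path, in electronic energy at ωB97M-V/def2-TZVP//B3LYP-D3(BJ)/ma-def2-SVP (with p functions on hydrogen) in a conductor-like polarizable continuum model of acetonitrile.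

The geometry level gives a reaction energy of -29.0 kcal/mol between the minima at the two ends of the path, in electronic energy at B3LYP-D3(BJ)/ma-def2-SVP (with p functions on hydrogen) in a conductor-like polarizable continuum model of acetonitrile.

The calculation also has a reaction energy of -21.7 kcal/mol between the separate, relaxed molecules of the two sides, in electronic energy at ωB97M-V/def2-TZVP//B3LYP-D3(BJ)/ma-def2-SVP (with p functions on hydrogen) in a conductor-like polarizable continuum model of acetonitrile.

The blind forecast of -10.0 kcal/mol for the reaction energy in electronic energy between the separate, relaxed molecules of the two sides at ωB97M-V/def2-TZVP//B3LYP-D3(BJ)/ma-def2-SVP (with p functions on hydrogen) in a conductor-like polarizable continuum model of acetonitrile proved 11.7 kcal/mol too high.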